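In the nitrone `c1ccc([N+:9](=[CH2:3])[O-:1])cc1`, N9 carries a phenyl ring, the oxygen O1 and, through a double bond, the methylene carbon C3, which bears two hydrogens; the formal positive charge stands on N9 and the formal negative charge on O1. Its partner `C1CC[C:4](=[S:8])C1` is cyclopentanethione: C4 is a member of a saturated five-membered carbocycle, has a ring methylene group on either side, and is doubly bonded to the sulfur S8, a terminal atom. The product of the two is `c1ccc([N:9]2[CH2:3][S:8][C:4]3(CCCC3)[O:1]2)cc1`. As drawn, from left to right, this step is a 1,3-dipolar cycloaddition of a nitrone to a thiocarbonyl group. Two bonds are new on the product side: C3-S8 joins the methylene carbon of the nitrone to the sulfur of the thiocarbonyl group, and O1-C4 joins the nitrone oxygen to the thiocarbonyl carbon. The two drawn double bonds are gone: C3-N9 drops to a single bond, and S8-C4 drops to a single bond. The new ring holds five atoms, in the order O1, N9, C3, S8, C4. The formal charges are gone as well, with N9 neutral and bearing three single bonds, one of them to the phenyl ring, and O1 neutral and bearing two. C3 stands between two heteroatoms, nitrogen and sulfur. C4 carries no hydrogen: its four single bonds go to O1, S8 and the two ring methylene groups, and it is the spiro atom shared by the new ring and the cyclopentane ring. A reaction energy is the difference between the separate, relaxed molecules of the two sides; electronic energies in the gas phase are used throughout; the two levels differ in how the energy is computed, not in the structures: the geometries are those of B3LYP-D3(BJ)/def2-SVP. The reaction energy of this step is -30.9 kcal/mol at B3LYP-D3(BJ)/def2-SVP, -34.0 kcal/mol at ωB97M-V/def2-TZVP; the shift is -3.1 kcal/mol. Over 48 counted steps of this class, the median shift is -4.7 kcal/mol, with eight of ten between -6.5 kcal/mol and -3.1 kcal/mol; this step is among those counted and lies at the upper end of that span. For a further step of this class, take 4.7 kcal/mol off its reaction energy at B3LYP-D3(BJ)/def2-SVP to estimate the one at ωB97M-V/def2-TZVP, give or take 1.8 kcal/mol, that span's farthest reach from its median; such a margin covers the move from one level to the other and says nothing of the error left at the second. On this step: -30.9 kcal/mol less 4.7 kcal/mol gives -35.6 kcal/mol; at ωB97M-V/def2-TZVP the calculation gives -34.0 kcal/mol, 1.6 kcal/mol away, inside the margin; the rule aside, 3.1 kcal/mol separates the value at B3LYP-D3(BJ)/def2-SVP from the value at ωB97M-V/def2-TZVP.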